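Bonds to make and break, reading `C/[CH:4]=[N+:6](/C)[O-:8].C/[N:3]=[CH:9]/CC(F)(F)F>>C[C@@H:4]1[N:6](C)[O:8][N:3](C)[C@H:9]1CC(F)(F)F`: C4-C9 and O8-N3 are new, and no bond breaks. As drawn, from left to right, this step is a 1,3-dipolar cycloaddition of a nitrone to an imine. This way round is one of two ways in which these two partners could add; calculation alone does not settle which way such partners take in an experiment.

Left side, the nitrone first. C4 is double-bonded to N6, and N6 is bonded to O8; the drawing puts a positive formal charge on N6 and a negative one on O8. C4 carries a methyl group and one hydrogen, and N6 carries a methyl group of its own. The other molecule is the imine, with N3 double-bonded to C9. N3 carries a methyl group. C9 carries one hydrogen and a trifluoroethyl group, whose trifluoromethyl end stands one carbon away from C9.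

The right side is a single neutral molecule, drawn with no formal charges, and it is a five-membered ring. C4-N6 drops to a single bond. C9-N3 drops to a single bond. Read in bonded order, the ring runs C4, N6, O8, N3, C9 and back to C4, which puts the oxygen between the two nitrogens and joins the two carbons directly. C4 and C9 are both stereocentres in the product, each with four different groups and each drawn with a defined configuration.

Both reaction energies are taken between the separate, relaxed molecules of the two sides, the reactant side's energy being taken off the product side's; in this class two molecules become one; energies, geometries and harmonic frequencies alike come from B3LYP-D3(BJ)/def2-SVP, gas phase; free energies are for ideal gases at 298.15 K, each species at 1 atm. The correction of this step is +18.3 kcal/mol: its reaction energy is 2.6 kcal/mol in electronic energy and 20.9 kcal/mol in free energy. The entropy term alone comes to +15.6 kcal/mol: the product is one molecule where two moved and turned freely, and that motion is now vibration; beside the entropy term stands +2.7 kcal/mol of zero-point energy and thermal enthalpy. For the 22,021 computed steps of whatever class in which two molecules become one, the largest with 28 non-hydrogen atoms, the median correction is +18.1 kcal/mol, four in five from +16.1 kcal/mol to +19.7 kcal/mol; so a step of no known class is estimated by its electronic reaction energy plus 18.1 kcal/mol, with 2.0 kcal/mol as the margin. That count is mostly of cycloadditions, though, and a whole class of any kind can lie outside its margin, often at about 15 kcal/mol. Counting this class alone, 73 steps give a median correction of +17.6 kcal/mol, four in five between +17.0 kcal/mol and +18.6 kcal/mol; this step lies inside that range. To estimate the reaction energy in free energy of a further step of this class, add 17.6 kcal/mol to its electronic reaction energy and allow 1.0 kcal/mol, as far as that range reaches from the median; both margins are on the correction between the two kinds of energy, neither on the level's own error. The coarser rule, worked on this step, gives 20.7 kcal/mol where the calculation has 20.9 kcal/mol: 0.2 kcal/mol apart, inside the coarser rule's margin of 2.0 kcal/mol. Worked with the class's median, 2.6 kcal/mol plus 17.6 kcal/mol comes to 20.2 kcal/mol, 0.7 kcal/mol from the computed 20.9 kcal/mol, inside the class's margin of 1.0 kcal/mol; on this step the rule by the count of molecules is the closer of the two.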